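The isopropoxy member: `COC(=O)[C:8]1=[C:1](OC(C)C)[N:7](C)[C:4](=[O:6])[C:10]1=[O:5]>>COC(=O)[C:8](/[C:1](OC(C)C)=[N:7]/C)=[C:10]=[O:5].[C-:4]#[O+:6]`

The trifluoromethyl member: `COC(=O)[C:8]1=[C:1](C(F)(F)F)[N:7](C)[C:4](=[O:6])[C:10]1=O>>COC(=O)[C:8](/[C:1](C(F)(F)F)=[N:7]/C)=[C:10]=O.[C-:4]#[O+:6]`

As drawn, from left to right, either reaction is a loss of carbon monoxide from a pyrrole-2,3-dione to an imidoylketene.

One group is all that separates the two starting materials: the isopropoxy member has an isopropoxy group on C1, bonded through its oxygen, and the trifluoromethyl member has a trifluoromethyl group on C1, bonded through its carbon. Everything else in the two drawings is shared. Each starting material is a five-membered ring of one nitrogen and four carbons. Going round it, C1 is double-bonded to C8, C8 is joined to C10, C10 to C4, C4 to N7, and N7 back to C1. C4 carries O6 as the carbonyl of an amide with N7, and C10 is a ketone carbon. C8 carries a methyl ester, and N7 carries a methyl group.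

In both reactions two ring bonds break, N7-C4 and C4-C10, and C4 leaves the ring with O6 still on it. In the remaining chain, N7-C1 rises to a double bond, C8-C1 drops to a single bond, and C10-C8 rises to a double bond; in the leaving fragment, C4-O6 rises to a triple bond. C1 is an end of neither breaking bond, but it is bonded directly to N7, which is an end of one. One product is carbon monoxide, made of C4 and O6. The other is an open chain with an imine between C1 and N7 and a ketene at C8 and C10, with the ester on C8 and the varied group on C1.

At 1.0 kcal/mol or less a gap counts as too close to call; electronic energy and the gas phase apply to every barrier here; a barrier means, for both members, the height above the reactant at its lowest located minimum; the geometries come from B3LYP-D3(BJ)/def2-SVP for both levels.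

At B3LYP/def2-SVP the calculation gives 47.7 kcal/mol for the isopropoxy member and 43.8 kcal/mol for the trifluoromethyl member, a gap of 3.9 kcal/mol with the trifluoromethyl member as the lower.

At B3LYP-D3(BJ)/def2-SVP, the isopropoxy member has a barrier of 47.0 kcal/mol and the trifluoromethyl member one of 43.3 kcal/mol: the trifluoromethyl member has the lower barrier, by 3.7 kcal/mol.

The isopropoxy member's barrier moves by -0.7 kcal/mol from B3LYP/def2-SVP to B3LYP-D3(BJ)/def2-SVP, the trifluoromethyl member's by -0.5 kcal/mol; the gap, the trifluoromethyl member's barrier less the isopropoxy member's, goes from -3.9 kcal/mol to -3.7 kcal/mol: a move of 0.2 kcal/mol.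

Across 202 counted pairs of 139 reactions in this class, barriers move by 0.6 kcal/mol in the median, gaps by 0.2 kcal/mol, each taken without its sign; in eight of ten pairs the gap moves by 0.3 kcal/mol at most; 143 of the pairs have a gap that is called at B3LYP/def2-SVP: at B3LYP-D3(BJ)/def2-SVP the order is kept in 136 of these, turned round in none and too close to call in 7; this pair is one of those counted.

If a further pair of this class is in question, the gap at B3LYP/def2-SVP stands for the gap at B3LYP-D3(BJ)/def2-SVP, give or take 0.3 kcal/mol in eight cases of ten; the barriers themselves move at least twice as far: 0.6 kcal/mol in the median against 0.2 kcal/mol; these numbers are on the change of level alone, not on how true either level is.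

For this pair the gap's move is 0.2 kcal/mol: within the 0.3 kcal/mol that covers eight cases of ten; the order of the two holds, with the trifluoromethyl member the lower at B3LYP/def2-SVP as at B3LYP-D3(BJ)/def2-SVP.

How often such an estimate holds was counted on some computed cases of the class; for further cases it may hold less often.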